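`COC(=O)[C@@H:4]([CH3:3])[O:1][C:7](C(F)(F)F)=[O:9]>>COC(=O)[CH:4]=[CH2:3].FC(F)(F)[C:7](=[O:1])[OH:9]`

`C[CH:4]([CH3:3])[O:1][C:7](C(F)(F)F)=[O:9]>>C[CH:4]=[CH2:3].FC(F)(F)[C:7](=[O:1])[OH:9]`

The two reactions shown share their class: either one, taken from left to right as drawn, is an ester pyrolysis (syn elimination of an acid from a carboxylic or carbonic ester).

The single change between the two structures lies at C4: the 1-(methoxycarbonyl)ethyl member carries a methoxycarbonyl group there, and the isopropyl member a methyl group. The left-hand side of each reaction is one molecule, a trifluoroacetate ester in which O1 links C7 to C4. C7 bears the trifluoromethyl group and the carbonyl oxygen O9, and C4 is bonded to C3, a methyl carbon that holds H3. The right-hand side of each reaction is two molecules. One is trifluoroacetic acid in both reactions; the other is an alkene, methyl acrylate in the 1-(methoxycarbonyl)ethyl member and propene in the isopropyl member. H3-O9 is a new bond on the right-hand side, and H3-C3 and C4-O1 are gone. C3-C4 rises to a double bond, O1-C7 rises to a double bond, and C7-O9 drops to a single bond. The changed group stands directly on C4, an atom whose bonds change, on both sides of each reaction: on the left on the carbon that holds O1, on the right on one end of the new double bond.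

Lower means further towards the negative; at 1.0 kcal/mol or less apart, two reaction energies are too close to call; what is compared throughout is the electronic reaction energy at B3LYP-D3(BJ)/def2-SVP; one definition serves both members: right-hand side less left-hand side, taken between the separate, relaxed molecules of the two sides; reactants and products keep their gas-phase structures, and the solvent model is applied to these in a single-point calculation.

For the reaction energy in the gas phase the calculation returns 20.0 kcal/mol for the 1-(methoxycarbonyl)ethyl member and 24.7 kcal/mol for the isopropyl member: the 1-(methoxycarbonyl)ethyl member is lower in reaction energy by 4.7 kcal/mol.

Taken in a conductor-like polarizable continuum model of acetonitrile, the reaction energy is 16.3 kcal/mol in the 1-(methoxycarbonyl)ethyl member's case and 21.8 kcal/mol in the isopropyl member's; the two differ by 5.5 kcal/mol, with the 1-(methoxycarbonyl)ethyl member the lower.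

The isopropyl member's reaction energy less the 1-(methoxycarbonyl)ethyl member's equals the energy of an exchange on paper, in which the isopropyl member's reaction runs forwards and the 1-(methoxycarbonyl)ethyl member's backwards.

The shifts from the gas phase to the conductor-like model of acetonitrile are -3.7 kcal/mol (the 1-(methoxycarbonyl)ethyl member) and -2.9 kcal/mol (the isopropyl member); the difference reads +4.7 kcal/mol in the gas phase and +5.5 kcal/mol in the conductor-like model of acetonitrile and so changes by 0.8 kcal/mol.

The count for this class covers 156 pairs built from 168 reactions: the median shift of a reaction energy is 2.9 kcal/mol in size, the median change of a difference 0.3 kcal/mol; eight in ten differences change by 0.6 kcal/mol or less; a lower member is named in the gas phase in 87 pairs; in the conductor-like model of acetonitrile that member stays lower in 75, gives way in none, and the call is too close in 12; that count includes this pair.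

Looking ahead to the next pair of this class, the difference in the conductor-like model of acetonitrile can be put equal to the one in the gas phase, a rule that is off by 0.6 kcal/mol or less eight times out of ten; in 75 of the 87 ranked pairs the lower member stays the same; one reaction energy alone shifts by 2.9 kcal/mol in the median, at least double the 0.3 kcal/mol of a difference; the counts compare one setting with the other and give no verdict on the continuum model.

The rule, applied to this pair, misses by 0.8 kcal/mol, outside the 0.6 kcal/mol allowed; in the gas phase as in the conductor-like model of acetonitrile, the lower reaction energy belongs to the 1-(methoxycarbonyl)ethyl member.

How often such an estimate holds was counted on some computed cases of the class; for further cases it may hold less often.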